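`CNC(=O)[C@H:4](C)/[CH:2]=[CH:3]\[CH:6]=[CH2:5]`

C4, the carbon that holds H4 in `CNC(=O)[C@H:4](C)/[CH:2]=[CH:3]\[CH:6]=[CH2:5]>>CNC(=O)/[C:4](C)=[CH:2]\[CH:3]=[CH:6]/[CH3:5]`, bears three further groups: a methyl group, an amide carbonyl carbon whose nitrogen carries a methyl group and one hydrogen, and C2, the head of a chain of four carbons. These four substituents differ, so C4 is a stereocentre in the reactant.

The step drawn here, read from left to right, is a [1,5]-sigmatropic hydrogen shift.

What does the chain look like as drawn? In the reactant `[CH2:5]=[CH:6]/[CH:3]=[CH:2]\[C@@H:4](C)C(=O)NC`, C2-C3 is a double bond, C3-C6 a single bond and C6-C5 a double bond, which makes the chain a diene. C2, C3 and C6 each bear one hydrogen, and C5 is a methylene end with two. Across C2-C3 the drawing places C4 and C6 cis.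

Which bonds to hydrogen change? H4-C4 breaks, and H4-C5 forms as a new bond. C4 and C5 are the two ends of the stretch of five carbons C4, C2, C3, C6, C5.

What happens between those two ends? No carbon-carbon bond forms or breaks, but four of them change order. C4-C2 rises to a double bond and C3-C6 rises to a double bond, while C2-C3 drops to a single bond and C6-C5 drops to a single bond. The amide group and the methyl group on C4 take part in none of these changes.

What is new in the product `[CH3:5]/[CH:6]=[CH:3]\[CH:2]=[C:4](\C)C(=O)NC`? C5 is now a methyl group, and C4 bears no hydrogen and is no longer a stereocentre. The diene now runs from C4 to C6, with the amide carbonyl carbon attached directly at C4. The drawing places C2 and C5 cis across C3-C6, and C3 cis to the amide carbonyl carbon across C4-C2.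

In this class one molecule passes through the saddle point; level, geometries and harmonic frequencies: B3LYP-D3(BJ)/def2-SVP; an ideal gas, 298.15 K, 1 atm; barriers count from the reactant at its lowest located minimum.

A Gibbs free energy of activation adds to the electronic barrier the changes in zero-point energy, thermal enthalpy and, times minus the temperature, entropy.

The barrier goes from 32.9 kcal/mol in electronic energy to 31.4 kcal/mol in free energy: by -1.5 kcal/mol.

610 reactions of the class are counted: their median correction is -1.9 kcal/mol, and four of five run from -2.9 kcal/mol to -1.1 kcal/mol; here it lies inside that range.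

A margin of 1.0 kcal/mol around the electronic barrier less 1.9 kcal/mol took in at least four in five of these reactions: keep it for a further reaction.

What the median correction gives here, 31.0 kcal/mol, misses the computed 31.4 kcal/mol by 0.4 kcal/mol: inside the margin.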